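Which bonds change in `[c:5]1([Cl:4])cc(N2CCCCC2)nc(SCc2ccccc2)n1.C1CCC[NH:3]1>>[Cl-:4].C1CCCCN1c1nc(SCc2ccccc2)n[c:5]([NH+:3]2CCCC2)c1`, what does the transition state look like, and what is the barrier?

C5 bears Cl4 and stands in a six-membered ring with two ring nitrogens. One ring nitrogen is bonded directly to C5, and the ring carbon on the other side of C5 bears hydrogen. The next ring carbon beyond it bears a piperidine ring through that ring's nitrogen, and the carbon between the two ring nitrogens bears a sulfur with a benzyl group. The attacking atom, N3, is the nitrogen of the pyrrolidine, a five-membered ring, and it bears one hydrogen. The step is an attack of a neutral amine at a heteroaryl carbon that bears chlorine. C5-N3 forms and Cl4-C5 breaks. In the product N3 bears a positive formal charge and keeps its hydrogen, and chlorine appears as chloride.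

The forecaster reasoned that the ring nitrogens would activate C5 by taking up negative charge. It thought that the piperidinyl group would feed electron density into the same ring. The forecaster judged that the benzylthio group would also donate somewhat, so that C5 would be much less electrophilic than in a simple chloropyrimidine. The forecaster argued that charge separation would be the main cost. A neutral pair would have to develop a positive ammonium centre and a negative ring or departing chloride, and the forecaster assumed that only internal electrostatics would stabilise them. The forecaster concluded that these costs would dominate the barrier. It reasoned that the leaving group would need substantial stretching before the charge could be stabilised. The forecaster pictured a saddle point with C5-N3 nearly formed and Cl4-C5 clearly stretched.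

The optimised structure places the two bonds at 1.72 Å for C5-N3 and 1.87 Å for Cl4-C5 at the transition state. For comparison, the calculation returns Cl4-C5 measuring 1.73 Å at the reactant end and a C5-N3 distance of 1.45 Å at the path's end. The blind guess of 1.70 Å for C5-N3 at the transition state lay 0.02 Å too short. On the bond to chlorine, the forecast of 2.25 Å for Cl4-C5 lay 0.38 Å too long.

GFN2-xTB gave both the charges and the Wiberg bond orders. The structure shows a C5-N3 bond order of 0.58 at the saddle point and a Cl4-C5 bond order of 0.79. Which partner gives electrons? The pyrrolidine has given up charge at the saddle point, and the substrate has taken up charge at the saddle point.

How high is the step? Values are gas-phase electronic energy, counted from the two partners' complex, except where stated. The neural network potential OrbMol v2 produced the energies and structures. The calculation puts the step at a barrier of 19.0 kcal/mol. The blind forecast of 33.0 kcal/mol for the barrier turned out 14.0 kcal/mol too high. The balance of the step is a -19.6 kcal/mol reaction energy, between the two end minima, where the products stay together as an ion pair. The path began from one starting conformer. The potential approximates ωB97M-V in def2-TZVPD. A fit to DFT on like steps lowered the energy of the saddle point by three tenths of a kcal/mol.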